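How high is the barrier for the addition of `C=CCC(C)C` to `c1cnncn1`, and what does each level of theory give for it when the structures are held as optimised at a single level?

In `[cH:9]1[cH:8][n:7][n:6][cH:2][n:4]1` every ring carbon bears a hydrogen and nothing else. C2 stands between two nitrogens, N4 and N6, while C8 has one nitrogen neighbour, N7, and one carbon neighbour, C9. In `CC(C)C[CH:10]=[CH2:1]` the alkene has a methylene end, C1, and a substituted end, C10, which bears the isobutyl group. The labelled product `CC(C)C[C@@H:10]1[C@@H:2]2[N:6]=[N:7][C@@H:8]([CH:9]=[N:4]2)[CH2:1]1` shows where each end goes: C8-C1 forms and C2-C10 forms, so the methylene end is joined to C8 and the substituted end to C2. C1-C10 drops to a single bond, as do C8-N7, N6-C2, C9-C8 and C2-N4. N7-N6 and C9-N4 each rise to a double bond. The ring of the azine stays closed, and C2 and C8 end up bridged by C10 and C1.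

As drawn, from left to right, this step is a Diels-Alder reaction of an azine with an alkene.

The saddle point and the minima on both sides were optimised at B3LYP-D3(BJ)/def2-SVP, and each other level is a single point on those geometries. Three questions are open. How high does the saddle point stand above the separated molecules at the level of the optimisation? What energy lies between the two sides of the step? And where does each other level place these two quantities?

Unless something else is named, an energy here is an electronic energy at B3LYP-D3(BJ)/def2-SVP in the gas phase, and a barrier is counted from the separated molecules. For the saddle point the calculation finds a barrier in electronic energy above the separated molecules at B3LYP-D3(BJ)/def2-SVP in the gas phase that comes to 15.9 kcal/mol. Between the two sides stands a -16.1 kcal/mol reaction energy in electronic energy between the separate, relaxed molecules of the two sides at B3LYP-D3(BJ)/def2-SVP in the gas phase.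

Now the other levels, one after another. What does M06-2X/6-31G(d) make of the same saddle point? On those geometries the calculation returns a barrier in electronic energy above the separated molecules at M06-2X/6-31G(d)//B3LYP-D3(BJ)/def2-SVP in the gas phase that comes to 15.4 kcal/mol. For the two sides it yields a -22.4 kcal/mol reaction energy in electronic energy between the separate, relaxed molecules of the two sides at M06-2X/6-31G(d)//B3LYP-D3(BJ)/def2-SVP in the gas phase. Set against B3LYP-D3(BJ)/def2-SVP, M06-2X/6-31G(d)//B3LYP-D3(BJ)/def2-SVP moves the barrier, counted from the separated molecules, by 0.5 kcal/mol, which counts as about the same, both in electronic energy in the gas phase.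

The two remaining levels share one basis set. What does PBE0-D3(BJ)/def2-TZVP give? The saddle point comes out with a barrier in electronic energy above the separated molecules at PBE0-D3(BJ)/def2-TZVP//B3LYP-D3(BJ)/def2-SVP in the gas phase that comes to 14.7 kcal/mol. Between the two sides, on the same geometries, comes a -21.9 kcal/mol reaction energy in electronic energy between the separate, relaxed molecules of the two sides at PBE0-D3(BJ)/def2-TZVP//B3LYP-D3(BJ)/def2-SVP in the gas phase. Set against B3LYP-D3(BJ)/def2-SVP, PBE0-D3(BJ)/def2-TZVP//B3LYP-D3(BJ)/def2-SVP lowers the barrier, counted from the separated molecules, by 1.1 kcal/mol, both in electronic energy in the gas phase.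

Last, how does ωB97X-D/def2-TZVP place the saddle point and the two sides? The calculation arrives at a barrier in electronic energy above the separated molecules at ωB97X-D/def2-TZVP//B3LYP-D3(BJ)/def2-SVP in the gas phase that comes to 21.5 kcal/mol. For the two sides it has a -17.3 kcal/mol reaction energy in electronic energy between the separate, relaxed molecules of the two sides at ωB97X-D/def2-TZVP//B3LYP-D3(BJ)/def2-SVP in the gas phase. Set against B3LYP-D3(BJ)/def2-SVP, ωB97X-D/def2-TZVP//B3LYP-D3(BJ)/def2-SVP raises the barrier, counted from the separated molecules, by 5.7 kcal/mol, both in electronic energy in the gas phase.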